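`O=[C:8]1[CH2:1]/[C:5](=C/Cc2ccccc2)[O:4]1`

The bonds to watch are C1-C5 and C8-O4, and the reaction as drawn is `O=[C:8]1[CH2:1]/[C:5](=C/Cc2ccccc2)[O:4]1>>O=[C:8]=[CH2:1].C(Cc1ccccc1)=[C:5]=[O:4]`. The step drawn here, read from left to right, is a [2+2] cycloreversion of a 4-alkylidene beta-lactone to two ketenes. The reactant, `O=[C:8]1[CH2:1]/[C:5](=C/Cc2ccccc2)[O:4]1`, is a four-membered ring of C8, C1, C5 and O4. C8 is the carbonyl carbon of the lactone: it carries an oxygen by a double bond outside the ring and is joined to the ring oxygen O4 and to C1. C1 is a ring methylene, with two hydrogens and no further group. C5 carries no hydrogen: it is bonded to C1 and to O4 and holds, by a double bond outside the ring, a carbon with one hydrogen and a benzyl group. Two carbons lie between C5 and the phenyl ring, and no bond of the phenyl ring changes. C1-C5 breaks, and C8-O4 breaks. These two bonds are opposite sides of the four-membered ring and share no atom. The ring therefore opens into two fragments, one holding C8 and C1, the other holding C5 and O4. C1-C8 rises to a double bond, and O4-C5 rises to a double bond. One new molecule is the parent ketene `[CH2:1]=[C:8]=O`, in which C8 bears its carbonyl oxygen and C1 its two hydrogens. The other is the substituted ketene `[O:4]=[C:5]=CCc1ccccc1`, in which C5 bears O4 and the carbon with the hydrogen and the benzyl group. Geometries from B3LYP-D3(BJ)/def2-SVP; on them electronic energies in the gas phase, barriers from the reactant at its lowest located minimum. The barrier of this step: 48.3 kcal/mol at B3LYP-D3(BJ)/def2-SVP; 43.9 kcal/mol at B3LYP-D3(BJ)/def2-TZVP; the move, -4.4 kcal/mol. In its class, 42 steps computed alike, the same change comes to -4.1 kcal/mol in the median and to between -4.5 kcal/mol and -3.4 kcal/mol in eight of ten: this step lies inside that span. In eight of ten or more of these steps the class's median, added to the barrier at B3LYP-D3(BJ)/def2-SVP, gave the barrier at B3LYP-D3(BJ)/def2-TZVP to within 0.7 kcal/mol: on a next step of the class computed alike allow for that much. For this step the sum is 44.2 kcal/mol and the barrier at B3LYP-D3(BJ)/def2-TZVP 43.9 kcal/mol: 0.3 kcal/mol apart, within the allowance; with nothing added the two barriers lie 4.4 kcal/mol apart; this step is one of the 42 steps counted.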